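Bonds made and broken are where we begin, and the reaction as drawn hands you all of them: `COB(OC)[CH:10]=[CH2:8].C[C:5](=[O:6])[O:1][OH:4]>>COB(OC)[C@@H:10]1[CH2:8][O:4]1.C[C:5]([OH:6])=[O:1]`. The step drawn here, read from left to right, is an epoxidation of an alkene by a peracid (the Prilezhaev reaction). Three bonds form: C8-O4, C10-O4 and H4-O6. Two bonds break: O4-H4 and O4-O1. Three further bonds stay in place and change their order: C8-C10 drops to a single bond, O1-C5 rises to a double bond, and C5-O6 drops to a single bond.

What are the two molecules? The alkene is `C=CB(OC)OC`, a vinyl group on a boron atom that also bears two methoxy groups. The peracid is `C[C:5](=[O:6])[O:1][OH:4]`, with a methyl group on C5, a double bond from C5 to O6, and a chain running from C5 through O1 to O4, which ends in H4.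

What sits at the reacting atoms? C8 is a methylene end with two hydrogens. C10 carries one hydrogen and the boron atom. Which oxygen passes to the alkene? O4, the one that bears H4 and is bonded to O1. And where does H4 go? It ends up on O6, the oxygen drawn as the carbonyl oxygen of the peracid.

What is new in the products? One is a three-membered ring of C10, C8 and O4, with the boron atom still on C10, which now carries four different groups and is drawn as a stereocentre. The other is a carboxylic acid, in which O1 is now the carbonyl oxygen and O6 the hydroxyl oxygen.

Geometries from B3LYP-D3(BJ)/def2-SVP; on them electronic energies in the gas phase, barriers from the separated molecules. Between B3LYP-D3(BJ)/def2-SVP and B3LYP-D3(BJ)/def2-TZVP this step's barrier moves by +3.6 kcal/mol: from 10.6 kcal/mol to 14.2 kcal/mol. In its class, 176 steps computed alike, the same change comes to +1.9 kcal/mol in the median and to between +0.8 kcal/mol and +3.0 kcal/mol in eight of ten: this step lies over the upper end of that span. The barrier at B3LYP-D3(BJ)/def2-SVP with the class's median added came within 1.1 kcal/mol of the barrier at B3LYP-D3(BJ)/def2-TZVP in eight of ten or more of these steps: allow for as much on a next step of the class. For this step the sum is 12.5 kcal/mol and the barrier at B3LYP-D3(BJ)/def2-TZVP 14.2 kcal/mol: 1.7 kcal/mol apart, outside the allowance; with nothing added the two barriers lie 3.6 kcal/mol apart; this step is one of the 176 steps counted.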